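The bonds I have to account for stand in this reaction: `C[C@@H:2]1[O:4][CH:8]=[C:1]1c1ccc([N+](=O)[O-])cc1>>C/[CH:2]=[C:1](\c1ccc([N+](=O)[O-])cc1)[CH:8]=[O:4]`. O4-C2 breaks. O4-C8 rises to a double bond. C1-C2 rises to a double bond. C8-C1 drops to a single bond.

As drawn, from left to right, this step is a four-electron ring opening of a 2H-oxete.

I look at the drawing again. The reactant holds a ring of four atoms. C2 carries the methyl group and C1 carries the nitrophenyl group. Between the ring and the open chain lies a saddle point, and I want a height for it. How high is it? Which number do I call the barrier? How far does that number move when I change the kind of energy? From which point on the path do I count?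

I fix the convention before I touch any number. Energies are given in electronic energy at ωB97M-V/def2-TZVP//B3LYP-D3(BJ)/def2-SVP in the gas phase, unless something else is named, and a barrier is counted from the reactant at its lowest located minimum. My starting value is a barrier in electronic energy above the reactant at its lowest located minimum at ωB97M-V/def2-TZVP//B3LYP-D3(BJ)/def2-SVP in the gas phase that comes to 26.1 kcal/mol.

Now I walk through the kinds of energy, one at a time. Zero-point energy comes in next. Going from electronic energy to electronic energy with zero-point energy at B3LYP-D3(BJ)/def2-SVP in the gas phase lowers the barrier, counted from the reactant at its lowest located minimum, by 1.8 kcal/mol. I write down a barrier in electronic energy with zero-point energy above the reactant at its lowest located minimum at ωB97M-V/def2-TZVP//B3LYP-D3(BJ)/def2-SVP in the gas phase that comes to 24.3 kcal/mol.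

Enthalpy is my next stop. Going from electronic energy to enthalpy at B3LYP-D3(BJ)/def2-SVP in the gas phase lowers the barrier, counted from the reactant at its lowest located minimum, by 1.7 kcal/mol. My note here reads a barrier in enthalpy above the reactant at its lowest located minimum at ωB97M-V/def2-TZVP//B3LYP-D3(BJ)/def2-SVP in the gas phase that comes to 24.4 kcal/mol.

Then I take free energy, with every vibration treated as harmonic. Going from electronic energy to free energy (harmonic, 1 atm) at B3LYP-D3(BJ)/def2-SVP in the gas phase lowers the barrier, counted from the reactant at its lowest located minimum, by 1.9 kcal/mol. I record a barrier in free energy (harmonic, 1 atm) above the reactant at its lowest located minimum at ωB97M-V/def2-TZVP//B3LYP-D3(BJ)/def2-SVP in the gas phase that comes to 24.2 kcal/mol.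

The soft vibrations get their own treatment now. Low modes after Grimme means that each vibration's entropy lies between that of a harmonic oscillator and that of a free rotor, the softer the vibration, the closer to the rotor, while zero-point energy and enthalpy stay harmonic. With this treatment I have a barrier in free energy (low modes after Grimme, 1 atm) above the reactant at its lowest located minimum at ωB97M-V/def2-TZVP//B3LYP-D3(BJ)/def2-SVP in the gas phase that comes to 24.2 kcal/mol.

The standard state is the remaining setting. For the harmonic treatment I take a barrier in free energy (harmonic, 1 M) above the reactant at its lowest located minimum at ωB97M-V/def2-TZVP//B3LYP-D3(BJ)/def2-SVP in the gas phase that comes to 24.2 kcal/mol. For the treatment after Grimme I take a barrier in free energy (low modes after Grimme, 1 M) above the reactant at its lowest located minimum at ωB97M-V/def2-TZVP//B3LYP-D3(BJ)/def2-SVP in the gas phase that comes to 24.2 kcal/mol.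

That settles the kinds, and I turn to the zero. This step has one reactant and no partner. The path has a minimum at its reactant end, and that minimum is a starting point of its own. Counted from there, I have a barrier in electronic energy above the minimum at the reactant end of the path at ωB97M-V/def2-TZVP//B3LYP-D3(BJ)/def2-SVP in the gas phase that comes to 26.1 kcal/mol.

Where does the step lead? At the product end the ring is open.

The step has a reaction energy in electronic energy between the minima at the two ends of the path at ωB97M-V/def2-TZVP//B3LYP-D3(BJ)/def2-SVP in the gas phase that comes to -19.4 kcal/mol.

The geometry method has a reaction energy in electronic energy between the minima at the two ends of the path at B3LYP-D3(BJ)/def2-SVP in the gas phase that comes to -20.9 kcal/mol.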